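Note to self: read the drawn structures before touching any energy. The step as drawn: `C[CH:7]=[CH2:8].CN[CH:4]([NH2:9])[NH:5]C>>[H]/[N:9]=[CH:4]/NC.C[CH:7]([CH3:8])[NH:5]C`.

In `[CH2:8]=[CH:7]C`, C7 carries a methyl group and one hydrogen and is double-bonded to C8, a methylene end. The other molecule, `CN[CH:4]([NH2:9])[NH:5]C`, is built around C4, which carries one hydrogen and three nitrogens. N9 is the amino group, and H9 is one of its two hydrogens. N5 carries a methyl group and one hydrogen. The third nitrogen has a methyl group too and stays on C4 on both sides of the arrow.

Now the right side of the arrow. There `[H]/[N:9]=[CH:4]/NC` holds C4 and N9, and `C[NH:5][CH:7](C)[CH3:8]` has N5 on C7 and the former H9 on C8. Two bonds must form, C8-H9 and C7-N5. Two must break, H9-N9 and N5-C4. C4-N9 rises to a double bond, and C7-C8 drops to a single bond. So one molecule hands over two things, a nitrogen with its methyl group and a hydrogen, and the two carbons of the double bond each take one of them. In the calculation the reacting atoms form a ring of six atoms at the transition state: C7, C8, H9, N9, C4 and N5.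

What is open? Where on the path does the transition state lie? How high is the barrier? Do the bonds change together or one after the other, and which of them, if any, moves in front?

Conventions, so I keep them straight: energies are given in electronic energy at B3LYP-D3(BJ)/def2-SVP in the gas phase, unless something else is named, and a barrier is counted from the complex of the two partners. Also, the bond orders are of Wiberg's kind, in the IAO basis.

Now along the path, from the reactant end. The atoms to watch are N5, which goes from C4 to C7, and H9, which goes from N9 to C8. At 26% of the stretch of the path in which the bonds change the electronic energy at B3LYP-D3(BJ)/def2-SVP in the gas phase is 41.5 kcal/mol above the complex of the two partners, with C8-H9 at 1.97 Å (bond order 0.09), C7-N5 at 1.85 Å (0.43), H9-N9 at 1.04 Å (0.81), N5-C4 at 1.53 Å (0.88).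

Next, the top of the climb. Where is it? The transition state lies at 46% of the stretch of the path in which the bonds change, and judged by how far the bond changes have come, the transition state is central. How high is it? The climb comes out as a barrier of 48.6 kcal/mol in electronic energy above the complex of the two partners at B3LYP-D3(BJ)/def2-SVP in the gas phase. Beside it stands a barrier of 50.7 kcal/mol in electronic energy above the complex of the two partners at ωB97M-V/def2-TZVP//B3LYP-D3(BJ)/def2-SVP in the gas phase.

Now the sequence. Do the bonds move as one event or in separate events? The path runs in one stage. Set C7-N5 against C8-H9, H9-N9 and N5-C4. Along the path C7-N5 changes before C8-H9, along the path C7-N5 changes before H9-N9, and along the path C7-N5 changes before N5-C4. The two bonds of H9 are the next pair to check. Along the path H9-N9 and C8-H9 change together. Where on the stretch does C7-N5 sit? C7-N5 is half changed at 29% of the stretch of the path in which the bonds change.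

One more place on the path: look at where H9 stands now, and at N5-C4. At 73% of the stretch of the path in which the bonds change the electronic energy at B3LYP-D3(BJ)/def2-SVP in the gas phase is 18.7 kcal/mol above the complex of the two partners, with C8-H9 at 1.10 Å (bond order 0.88), C7-N5 at 1.48 Å (0.96), H9-N9 at 1.88 Å (0.07), N5-C4 at 1.91 Å (0.33). At 73% of that stretch the path is not yet at its end: the energy there lies 37.5 kcal/mol above the minimum at the product end of the path. The calculation gives a -18.8 kcal/mol reaction energy in electronic energy between the minima at the two ends of the path at B3LYP-D3(BJ)/def2-SVP in the gas phase.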